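Which bonds have to be made and broken in `CC(C)/[CH:9]=[S+:1]/[O-:7].c1cc([C:2]#[CH:8])co1>>CC(C)[C@@H:9]1[S:1][O:7][CH:8]=[C:2]1c1ccoc1`, and how high is the barrier of this step?

The step drawn here, read from left to right, is a 1,3-dipolar cycloaddition of a sulfine (a thiocarbonyl oxide) to an alkyne.

Two bonds form: C9-C2 and O7-C8. Nothing breaks outright. C9-S1 drops to a single bond, and C2-C8, a triple bond in the alkyne, drops to a double bond. S1-O7 is drawn as a single bond on both sides of the arrow.

Take the sulfine on the left. Its chain of three atoms runs C9, S1, O7. C9 carries one hydrogen and an isopropyl group and is joined to S1 by a double bond. S1 is drawn with a formal positive charge, and O7, at the end of the chain, with a formal negative charge. C9 and O7 are the two ends of the chain that take up new bonds.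

The partner is a terminal alkyne. C8 is the terminal carbon and bears one hydrogen. C2 bears a furan ring, attached through a ring carbon that has no bond to the ring oxygen. None of the atoms of the furan ring carries a label.

The labels pair the ends: C9 meets C2, the alkyne carbon with the furan ring, and O7 meets C8, the alkyne carbon with the hydrogen. At the saddle point the reacting atoms form a ring of five atoms.

The product holds a new five-membered ring in which S1 sits between C9 and O7, and the formal charges are gone. C9 now bears the isopropyl group, a hydrogen, S1 and C2, and is a stereocentre; C2 bears the furan ring; C8 bears a hydrogen and O7.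

Gas phase, electronic energies, barriers from the separated molecules; the geometries come from B3LYP-D3(BJ)/def2-SVP.

The barrier of this step: 21.0 kcal/mol at B3LYP/def2-SVP; 11.4 kcal/mol at B3LYP-D3(BJ)/def2-SVP; the move, -9.6 kcal/mol.

Eight of ten of the 511 steps of its class computed alike show a move between -10.6 kcal/mol and -6.8 kcal/mol, with a median of -8.9 kcal/mol: this step lies inside that span.

Add the class's median to a barrier at B3LYP/def2-SVP: in eight of ten or more of these steps the sum lay within 2.1 kcal/mol of the barrier at B3LYP-D3(BJ)/def2-SVP; on a next step of the class allow for as much.

For this step the sum is 12.1 kcal/mol and the barrier at B3LYP-D3(BJ)/def2-SVP 11.4 kcal/mol: 0.7 kcal/mol apart, within the allowance. The def2-SVP basis is too small for the bonds of oxidised sulfur. On the same geometries the more reliable ωB97M-V/def2-TZVP gives this step a barrier of 22.5 kcal/mol.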